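The question is how high the barrier of this step is, and which numbers can stand for that barrier.

The step is drawn as `CC(C)(C)[C:3]1=[CH:4][CH:8]=[CH:1][CH2:7][S:5](=O)(=O)[CH2:2]1>>CC(C)(C)[C:3](/[CH:4]=[CH:8]\[CH:1]=[CH2:7])=[CH2:2].O=[S:5]=O`. The reactant has a seven-membered ring. In that ring S5 bears two oxygens and is bonded to the methylene carbons C2 and C7. C2 sits next to C3, which carries the tert-butyl group, and C7 sits next to C1. Two bonds break, C7-S5 and C2-S5. C3-C2, C8-C4 and C7-C1 each rise to a double bond, while C4-C3 and C1-C8 each drop to a single bond. As drawn, from left to right, this step is a cheletropic loss of sulfur dioxide from a 2,7-dihydrothiepine 1,1-dioxide to a hexa-1,3,5-triene whose middle double bond is cis along the chain.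

From the structures one would expect the two carbon-sulfur bonds to break in a single concerted motion. The forecaster reasoned that this extrusion should be thermally allowed. It reasoned, mistakenly, that the loss should be considerably easier from this ring than from a smaller one; in fact smaller rings such as sulfolene and the episulfones lose sulfur dioxide readily. The forecaster expected the tert-butyl group to lower the barrier relative to an unsubstituted analogue. For the overall energy, the forecaster reasoned that losing two strong carbon-sulfur bonds should cost energy. Conjugation and the stability of sulfur dioxide should repay only part of that cost.

To put a number on the barrier, energies are given in electronic energy at ωB97M-V/def2-TZVP//B3LYP-D3(BJ)/def2-SVP in the gas phase, unless something else is named, and a barrier is counted from the reactant at its lowest located minimum. The calculation gives a 37.3 kcal/mol barrier in electronic energy above the reactant at its lowest located minimum at ωB97M-V/def2-TZVP//B3LYP-D3(BJ)/def2-SVP in the gas phase. The blind forecast of 24.0 kcal/mol for the barrier in electronic energy above the reactant at its lowest located minimum at ωB97M-V/def2-TZVP//B3LYP-D3(BJ)/def2-SVP in the gas phase lies 13.3 kcal/mol under the calculated value.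

That number belongs to one level, and the same structures can be taken to others. Keeping the structures of the saddle point and of the minima on both sides as B3LYP-D3(BJ)/def2-SVP gave them, the barrier in electronic energy above the reactant at its lowest located minimum in the gas phase is 20.2 kcal/mol at B3LYP-D3(BJ)/def2-SVP, 22.3 kcal/mol at B3LYP-D3(BJ)/6-31G(d), 34.6 kcal/mol at M06-2X/def2-TZVP, 28.7 kcal/mol at PBE0-D3(BJ)/def2-SVP and 37.3 kcal/mol at ωB97M-V/def2-TZVP. Each change can also be read against the level of the geometry. With a change of basis set alone, going from B3LYP-D3(BJ)/def2-SVP to B3LYP-D3(BJ)/6-31G(d)//B3LYP-D3(BJ)/def2-SVP, in electronic energy in the gas phase, raises the barrier, counted from the reactant at its lowest located minimum, by 2.1 kcal/mol. With a change of functional alone, going from B3LYP-D3(BJ)/def2-SVP to PBE0-D3(BJ)/def2-SVP//B3LYP-D3(BJ)/def2-SVP, in electronic energy in the gas phase, raises the barrier, counted from the reactant at its lowest located minimum, by 8.5 kcal/mol. With functional and basis set both changed, going from B3LYP-D3(BJ)/def2-SVP to M06-2X/def2-TZVP//B3LYP-D3(BJ)/def2-SVP, in electronic energy in the gas phase, raises the barrier, counted from the reactant at its lowest located minimum, by 14.4 kcal/mol.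

The medium is the last thing varied. Going from the gas phase to a conductor-like polarizable continuum model of acetonitrile at B3LYP-D3(BJ)/def2-SVP, in electronic energy, raises the barrier, counted from the reactant at its lowest located minimum, by 1.1 kcal/mol. With the second model of that solvent, going from the gas phase to the SMD (solvation model based on density) continuum model of acetonitrile at B3LYP-D3(BJ)/def2-SVP, in electronic energy, raises the barrier, counted from the reactant at its lowest located minimum, by 1.4 kcal/mol. Turning to the other solvent, going from the gas phase to a conductor-like polarizable continuum model of toluene at B3LYP-D3(BJ)/def2-SVP, in electronic energy, moves the barrier, counted from the reactant at its lowest located minimum, by 0.7 kcal/mol, which counts as about the same. With its second model, going from the gas phase to the SMD (solvation model based on density) continuum model of toluene at B3LYP-D3(BJ)/def2-SVP, in electronic energy, moves the barrier, counted from the reactant at its lowest located minimum, by 0.9 kcal/mol, which counts as about the same.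

Where does the step lead? The path ends at a reaction energy of 23.1 kcal/mol in electronic energy between the minima at the two ends of the path at ωB97M-V/def2-TZVP//B3LYP-D3(BJ)/def2-SVP in the gas phase. The calculation also holds a reaction energy of 12.8 kcal/mol in electronic energy between the minima at the two ends of the path at B3LYP-D3(BJ)/def2-SVP in the gas phase. The separate molecules show a reaction energy of 23.6 kcal/mol in electronic energy between the separate, relaxed molecules of the two sides at ωB97M-V/def2-TZVP//B3LYP-D3(BJ)/def2-SVP in the gas phase. The blind forecast of 8.0 kcal/mol for the reaction energy in electronic energy between the separate, relaxed molecules of the two sides at ωB97M-V/def2-TZVP//B3LYP-D3(BJ)/def2-SVP in the gas phase lies 15.6 kcal/mol under the calculated value.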